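`COc1ccc([C:8]#[CH:3])cc1.C[S:1][OH:4]`

Two bonds have to be made, C3-H4 and C8-S1, and one has to be broken, O4-H4, in the step `COc1ccc([C:8]#[CH:3])cc1.C[S:1][OH:4]>>COc1ccc([C:8](=[CH2:3])[S@@:1](C)=[O:4])cc1`. As drawn, from left to right, this step is a syn addition of a sulfenic acid to an alkyne over five centres, giving the vinyl sulfoxide. The atoms named in these three bonds are C3, C8, S1, O4 and H4, five in all. In the alkyne, C3 is the terminal carbon and has one hydrogen of its own, while C8 carries the aromatic ring, which bears a methoxy group para to the triple bond. In the sulfenic acid, S1 carries a methyl group and O4, and O4 carries H4. On the right of the arrow, C3 has two hydrogens, one of them the former H4, and C8 carries the ring and S1. O4 is bonded to S1 on both sides of the arrow, and that sulfur-oxygen bond is drawn single on the left and double on the right. C3-C8 is drawn triple on the left and double on the right. H4 thus passes from O4 to C3, and S1 gains C8 as a third neighbour.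

Read every energy as electronic energy at B3LYP-D3(BJ)/def2-SVP in the gas phase unless the sentence names something else, and every barrier as measured from the complex of the two partners. In what follows, charges are IAO charges and bond orders are Wiberg bond orders in the IAO basis. How long are C3-H4, C8-S1 and O4-H4 on the climb? Once 26% of the stretch of the path in which the bonds change lies behind, the electronic energy at B3LYP-D3(BJ)/def2-SVP in the gas phase has come to 11.7 kcal/mol above the complex of the two partners; C3-H4 measures 1.74 Å (bond order 0.13), C8-S1 measures 2.62 Å (0.13), O4-H4 measures 1.01 Å (0.73). Where does the transition state lie on the way of H4 from O4 to C3? The transition state comes at 48% of the stretch of the path in which the bonds change. The calculation puts the climb to this saddle point at a 16.2 kcal/mol barrier in electronic energy above the complex of the two partners at B3LYP-D3(BJ)/def2-SVP in the gas phase, next to a 20.3 kcal/mol barrier in electronic energy above the complex of the two partners at ωB97M-V/def2-TZVP//B3LYP-D3(BJ)/def2-SVP in the gas phase. The path runs in one stage.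

Does H4 leave O4 and reach C3 one after the other, or do the two bonds move as a pair? Along the path O4-H4 and C3-H4 change together. How do these two bonds compare at the transition state? O4-H4 and C3-H4 are about equally far along at the transition state. And how far have all three bonds come at that saddle point? The three forming and breaking bonds have made 40% of their change in bond order at the transition state, on average: by that measure (under 40% early, over 60% late) it is central; where it lies on the way, in per cent of the stretch, is another measure. Where along the stretch does each bond reach the middle of its change? C3-H4 has made half of its change by 50% of the stretch of the path in which the bonds change, O4-H4 has made half of its change by 50% of that stretch, and C8-S1 has made half of its change by 53% of that stretch.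

What do C3-H4, C8-S1 and O4-H4 look like on the far side of the transition state? Once 74% of the stretch of the path in which the bonds change lies behind, the electronic energy at B3LYP-D3(BJ)/def2-SVP in the gas phase has come to 1.8 kcal/mol above the complex of the two partners; C3-H4 measures 1.12 Å (bond order 0.83), C8-S1 measures 2.24 Å (0.61), O4-H4 measures 1.73 Å (0.10). At 74% of that stretch the path is not yet at its end: the energy there lies 18.5 kcal/mol above the minimum at the product end of the path. In the calculation, the whole step has a reaction energy of -16.7 kcal/mol in electronic energy between the minima at the two ends of the path at B3LYP-D3(BJ)/def2-SVP in the gas phase.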